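I start with what is drawn. The reactant is `C[C:6](C)=[C:2](N)[NH:7][CH:4]=O`. C6 carries two methyl groups and is double-bonded to C2. C2 carries an amino group and N7. N7 carries one hydrogen and the formyl carbon C4. The product is `[H]/[N:7]=[C:2](\N)[C:6](C)(C)[CH:4]=O`. There the formyl group sits on C6, next to the two methyl groups, and N7 keeps its hydrogen.

I list the changes. C6-C4 forms. N7-C4 breaks. N7-C2 rises to a double bond. C2-C6 drops to a single bond. The reacting atoms C6, C2, N7 and C4 close a ring of four atoms at the transition state. The formyl group moves from nitrogen to carbon across C2.

What would one expect from the structures alone? The forecaster reasoned that the two nitrogens on C2 push on the double bond and should make C6 nucleophilic. The forecaster judged the formyl carbon to be electrophilic and expected it to be held close to C6. It reasoned that the attack of C6 on C4 should be the driving event. The forecaster thought the amide bond would let go only once the new carbon-carbon bond was largely made, so it expected a staggered path with two stages through a single transition state. The forecaster argued that the small ring should make the barrier high, and it thought the amino groups and the carbonyl oxygen would temper it. The forecaster held that gains and costs on the product side should be roughly level, so it expected the transition state in the middle of the path.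

Now I walk the path. I fix my conventions: barriers are counted from the minimum at the reactant end of the path; unless something else is named they are given in electronic energy, in the gas phase, at B3LYP-D3(BJ)/def2-SVP. Also, the bond orders are of Wiberg's kind, in the IAO basis.

I want to know where C4 stands relative to C6 and N7 at the start of the stretch. The calculation gives a clear position: at 1% of the stretch of the path in which the bonds change the electronic energy at B3LYP-D3(BJ)/def2-SVP in the gas phase is 15.5 kcal/mol above the minimum at the reactant end of the path, with C6-C4 at 2.64 Å (bond order 0.04), N7-C4 at 1.40 Å (1.10).

Next I look at the same two contacts around the middle of the stretch. The calculation shows that at 51% of that stretch the energy is 40.0 kcal/mol, with C6-C4 at 2.13 Å (bond order 0.32), N7-C4 at 1.49 Å (0.89).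

Where is the top? In the calculation, the transition state lies at 60% of the stretch of the path in which the bonds change. On the position: the blind forecast that the transition state would be central holds: judged by how far the bond changes have come, the transition state is central.

How high is it? The calculation gives a 42.3 kcal/mol barrier in electronic energy above the minimum at the reactant end of the path at B3LYP-D3(BJ)/def2-SVP in the gas phase. A second treatment on the same geometry gives a 42.3 kcal/mol barrier in electronic energy above the minimum at the reactant end of the path at ωB97M-V/def2-TZVP//B3LYP-D3(BJ)/def2-SVP in the gas phase. On the height: the blind forecast of 38.0 kcal/mol for the barrier in electronic energy above the minimum at the reactant end of the path at B3LYP-D3(BJ)/def2-SVP in the gas phase came out 4.3 kcal/mol too low.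

How do the two bonds stand at the top? The calculation finds that at the transition state, C6-C4 is further along than N7-C4. On the sequence: the blind forecast that C6-C4 would change before N7-C4 along the path has the numbers leaning its way: they put C6-C4 ahead, though not by enough on every measure for a firm call.

One question is left, the shape of the path. On that point, the forecast that the path would run in two stages does not hold: the path runs in one stage.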